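`[CH:4]#[N+:6][CH2-:2].FC(F)(F)[C:1]#[N:7]>>FC(F)(F)[C:1]1=[N:7][CH2:2][N:6]=[CH:4]1`

`CC(C)(C)[C:4]#[N+:6][CH2-:2].FC(F)(F)[C:1]#[N:7]>>CC(C)(C)[C:4]1=[N:6][CH2:2][N:7]=[C:1]1C(F)(F)F`

The two reactions shown share their class: either one, taken from left to right as drawn, is a 1,3-dipolar cycloaddition of a nitrile ylide to a cyano group.

The single change between the two structures: C4 carries a hydrogen atom in the hydrogen member and a tert-butyl group in the tert-butyl member. Each left-hand side has two separate molecules. One is the nitrile ylide, in which C4 is triple-bonded to a positively charged N6, and N6 is singly bonded to the negatively charged methylene carbon C2. The other is the nitrile, with a triple bond between C1 and N7 and a trifluoromethyl group on C1. Each right-hand side is a single neutral molecule with a five-membered ring. In ring order, its atoms are C1, N7, C2, N6 and C4. The right-hand side of both members has two new bonds, C4-C1 and C2-N7. No drawn bond breaks: C1-N7 is a double bond on the right-hand side, and the triple bond at N6 appears there as a double bond as well. The changed group sits directly on C4, an atom whose bonds change, on both sides of the arrow. On the right-hand side, C4 is the ring carbon bonded to C1 and double-bonded to N6.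

Structures are not part of the comparison: reactants and products are those of B3LYP-D3(BJ)/def2-SVP, and so are the harmonic frequencies; the level B3LYP-D3(BJ)/def2-SVP and the gas phase are common to the four reaction energies; lower means more negative or less positive, and a lower member is named only where the two differ by more than 1.0 kcal/mol; one definition serves both members: right-hand side less left-hand side, taken between the separate, relaxed molecules of the two sides; in the zero-point-corrected energy each molecule's electronic energy is raised by the zero-point energy of its harmonic vibrations.

Taken in electronic energy, the reaction energy is -70.2 kcal/mol in the hydrogen member's case and -71.4 kcal/mol in the tert-butyl member's; the difference comes to 1.2 kcal/mol, and the lower value belongs to the tert-butyl member.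

In the zero-point-corrected energy the hydrogen member shows a reaction energy of -64.4 kcal/mol, the tert-butyl member one of -65.9 kcal/mol; the tert-butyl member's reaction energy is the lower of the two, by 1.5 kcal/mol.

On paper, the tert-butyl member's reaction forwards and the hydrogen member's backwards add up to an exchange, whose energy is the tert-butyl member's reaction energy less the hydrogen member's.

As the kind of energy changes, the hydrogen member's reaction energy shifts by +5.8 kcal/mol, the tert-butyl member's by +5.5 kcal/mol; the difference between the two changes by 0.3 kcal/mol, from -1.2 kcal/mol to -1.5 kcal/mol.

For 38 pairs from 30 reactions of the class, this change of the kind of energy shifts a reaction energy by 5.5 kcal/mol and the difference within a pair by 0.2 kcal/mol, median sizes; in eight pairs out of ten the difference changes by at most 0.5 kcal/mol; a lower member can be named in electronic energy in 27 pairs: in the zero-point-corrected energy the same member is lower in 26, the other in none, and the call is too close in 1; this pair is part of that count.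

Looking ahead to the next pair of this class, the difference in the zero-point-corrected energy can be put equal to the one in electronic energy, a rule that is off by 0.5 kcal/mol or less eight times out of ten; in 26 of the 27 ranked pairs the lower member stays the same; single reaction energies are shifted at least twice as much, 5.5 kcal/mol against 0.2 kcal/mol in the median; the 0.5 kcal/mol reflects how the differences scatter, not how accurate the harmonic treatment is.

This pair: a change of 0.3 kcal/mol in the difference, within the 0.5 kcal/mol that covers eight pairs in ten; the ranking is the same both times: the tert-butyl member lies lower in electronic energy and in the zero-point-corrected energy.

How often such an estimate holds was counted on some computed cases of the class; for further cases it may hold less often.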